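Look at what sits on the reacting atoms in `CC(=O)[N-:2]/[N+:3](C)=[N:6]/C.C/[CH:9]=[CH:1]/OC(F)(F)F>>CC(=O)[N:2]1[N:3](C)[N:6](C)[C@H:9](C)[C@H:1]1OC(F)(F)F`: an acetyl group on N2, a methyl group on N3 and another on N6, then a methyl group on C9 and a trifluoromethoxy group on C1. As drawn, from left to right, this step is a 1,3-dipolar cycloaddition of an azimine to an alkene.

What are the two molecules? `C/[N:6]=[N+:3](\C)[N-:2]C(C)=O` is a chain of three nitrogens, N2, N3 and N6. N2 carries the acetyl group and the formal negative charge. N3 carries a methyl group and the formal positive charge. N6, joined to N3 by a double bond, carries the other methyl group. The partner, `C/[CH:9]=[CH:1]/OC(F)(F)F`, is an alkene with its double bond between C9 and C1. Each of these two carbons has one hydrogen. C9 also has its methyl group, and C1 is bonded directly to the oxygen of the trifluoromethoxy group.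

Which bonds change? The two ends of the nitrogen chain meet the two ends of the alkene. Two bonds form, N6-C9 and N2-C1. N6-N3 drops to a single bond, and C9-C1 drops to a single bond. At the saddle point the reacting atoms form a ring of five atoms, and the shape is exo. Endo and exo go by the alkene's methyl group here, and not by its ether group.

What is new in `CC(=O)[N:2]1[C@H:1](OC(F)(F)F)[C@@H:9](C)[N:6](C)[N:3]1C`? It has a five-membered ring of three nitrogens and two carbons, and the formal charges on N2 and N3 are gone. C9 now bears N6 beside its methyl group and hydrogen, C1 bears N2 beside its trifluoromethoxy group and hydrogen, and both ring carbons are drawn as stereocentres.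

Both barriers are electronic energies in the gas phase, counted from the complex of the two partners, on geometries from B3LYP-D3(BJ)/def2-SVP. Counted from the separated molecules this step's barrier at B3LYP-D3(BJ)/def2-SVP is 0.0 kcal/mol: the two first bind to a complex 12.2 kcal/mol below them, and it is from that complex that the climb to the saddle point starts; so the barriers here count from it. One caution: in a basis of this size each partner borrows the other's basis functions once the two are close, which lowers the complex and the transition state by a few kcal/mol against the separated molecules (basis-set superposition). 12.2 kcal/mol at B3LYP-D3(BJ)/def2-SVP, 16.7 kcal/mol at ωB97M-V/def2-TZVP: this step's barrier moves by +4.5 kcal/mol between the two. Eight of ten of the 186 steps of its class computed alike show a move between +2.8 kcal/mol and +6.3 kcal/mol, with a median of +4.7 kcal/mol: this step lies inside that span. Add the class's median to a barrier at B3LYP-D3(BJ)/def2-SVP: in eight of ten or more of these steps the sum lay within 1.9 kcal/mol of the barrier at ωB97M-V/def2-TZVP; on a next step of the class allow for as much. On this step itself 12.2 kcal/mol with the median added gives 16.9 kcal/mol, 0.2 kcal/mol from the 16.7 kcal/mol at ωB97M-V/def2-TZVP: within that allowance; taken as it is, the barrier at B3LYP-D3(BJ)/def2-SVP misses that at ωB97M-V/def2-TZVP by 4.5 kcal/mol; this step is itself among the 186 steps counted.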